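In `CC(C)[C:4](=[CH2:2])/[CH:5]=[CH:9]\[CH3:6]>>CC(C)/[C:4]([CH3:2])=[CH:5]/[CH:9]=[CH2:6]`, H6-C2 forms and H6-C6 breaks. All the other changes in this step are changes of bond order along the carbon chain that joins C6 to C2. Reading along that chain in the reactant `[CH2:2]=[C:4](/[CH:5]=[CH:9]\[CH3:6])C(C)C`, C2 is a terminal methylene carbon doubly bonded to C4; C4 carries the isopropyl group and is singly bonded to C5; C5 is doubly bonded to C9; and C9 is singly bonded to C6, a methyl carbon that holds H6. The double bond between C5 and C9 is drawn cis, with C4 and C6 on the same side of it. H6 passes between the two ends of a chain of five carbons, C6, C9, C5, C4 and C2. In the same step, C6-C9 rises to a double bond and C5-C4 rises to a double bond, whereas C9-C5 drops to a single bond and C4-C2 drops to a single bond. The two double bonds of the diene thus shift by one position along the chain. The product `[CH2:6]=[CH:9]/[CH:5]=[C:4](\[CH3:2])C(C)C` is again a conjugated diene and an isomer of the reactant: C6 is now a terminal methylene carbon, C2 is now a methyl carbon on C4, and the isopropyl group stays on C4. The double bond between C4 and C5 has the isopropyl group and C9 on opposite sides. Both structures are neutral, and neither holds a ring as drawn. One bond forms, one breaks and four change order, all among six atoms. How high is the saddle point that separates these two dienes?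

Each number in a solvent rests on single points at the gas-phase geometries, in electronic energy at B3LYP-D3(BJ)/def2-SVP, and is set against the gas phase; the barrier is counted from the minimum at the reactant end of the path; up to 0.5 kcal/mol counts as about the same. For the passage of H6 from C6 to C2, the calculation finds a barrier of 33.3 kcal/mol in the gas phase. The conductor-like model lowers the barrier by 0.2 kcal/mol in acetonitrile and lowers it by 0.1 kcal/mol in toluene: both count as about the same as in the gas phase. SMD lowers the barrier by 0.3 kcal/mol in acetonitrile and lowers it by 0.2 kcal/mol in toluene: both count as about the same as in the gas phase. Which of the two continuum models is used, the conductor-like one or SMD, moves the barrier by no more than 0.5 kcal/mol for either solvent. The charges are IAO charges. The named atoms are the chain carbons C2, C4, C5, C9 and C6 and the transferred hydrogen H6: H6-C2 forms, H6-C6 breaks, C6-C9 and C5-C4 rise to double bonds, and C9-C5 and C4-C2 drop to single bonds. Signs aside, the named atoms bear about as much charge at the transition state as at the reactant end of the path. In every 100 steps computed alike whose named atoms bear about as much charge, signs aside, at the transition state, acetonitrile in the conductor-like model lowers the barrier in 51, raises it in 16 and leaves it about the same in 33: this step belongs to the 33 with about the same barrier; in SMD acetonitrile leaves this step's barrier about the same.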